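`CO[C:1](OC)=[C:3]=O.C[C:9]#[CH:2]`

Bonds at C1, C9, C3 and C2 have to be made and broken in `CO[C:1](OC)=[C:3]=O.C[C:9]#[CH:2]>>CO[C:1]1(OC)[C:3](=O)[CH:2]=[C:9]1C`. The step drawn here, read from left to right, is a [2+2] cycloaddition of a ketene with an alkyne to a cyclobutenone. The left side holds two molecules. One of them, `CO[C:1](OC)=[C:3]=O`, is the ketene: C1 and C3 are joined by a double bond, and C3 also carries a double bond to its oxygen. C1 is the substituted end of the ketene and bears two methoxy groups. The other molecule, `C[C:9]#[CH:2]`, is propyne, the alkyne of the step, with a triple bond between C2 and C9. C2 is the terminal carbon and bears one hydrogen, and C9 bears a methyl group. The right side holds a single molecule, `CO[C:1]1(OC)[C:3](=O)[CH:2]=[C:9]1C`, the cyclobutenone, with a four-membered ring of carbon atoms. Two bonds form: C1-C9 is a new bond, and C3-C2 is a new bond. Each joins a ketene carbon to an alkyne carbon, so the carbon with the two methoxy groups is bonded to the carbon with the methyl group, and the carbonyl carbon to the carbon with the hydrogen. C1-C3 drops to a single bond. The triple bond C2-C9 becomes a double bond. No bond between the labelled atoms is gone altogether. For both reaction energies the reactant side's energy is taken off the product side's: a difference between the separate, relaxed molecules of the two sides; the level is B3LYP-D3(BJ)/def2-SVP in the gas phase, for geometries and harmonic frequencies too; throughout this class two molecules become one; 298.15 K, every species an ideal gas at 1 atm. This step's reaction energy is -61.2 kcal/mol in electronic energy and -45.3 kcal/mol in free energy: a correction of +15.9 kcal/mol. The entropy term alone comes to +12.9 kcal/mol: the product is one molecule where two moved and turned freely, and that motion is now vibration; the remaining +3.0 kcal/mol of the correction comes from zero-point energy and thermal enthalpy. Leaving the class aside and counting all 22,021 computed steps in which two molecules become one, none larger than 28 non-hydrogen atoms, the median correction is +18.1 kcal/mol, four in five from +16.1 kcal/mol to +19.7 kcal/mol; a step of an unknown class can go by this: add 18.1 kcal/mol to its electronic reaction energy, give or take 2.0 kcal/mol. That margin comes from the classes counted, most of them cycloadditions, and does not hold for every class: many steps that join two molecules add only about 15 kcal/mol. +15.9 kcal/mol is the median correction of 76 counted steps of this one class; four in five of them lie from +15.0 kcal/mol to +17.3 kcal/mol; this step's own correction lies inside that range. On a further step of the class the estimate of the reaction energy in free energy is its electronic reaction energy plus 15.9 kcal/mol, give or take 1.4 kcal/mol, that range's farthest reach from its median; it is the correction's spread that the margin measures: how accurate the reaction energy is at this level is another matter. For this step the coarser estimate is -43.1 kcal/mol, the computed value -45.3 kcal/mol: 2.2 kcal/mol away, outside the coarser rule's margin of 2.0 kcal/mol. With the class's median, -61.2 kcal/mol plus 15.9 kcal/mol, the estimate for this step, -45.3 kcal/mol, meets the computed value to the tenth; here the class's rule comes nearer.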